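`C[C:4](=O)[C:6](C)(C)/[C:3](O)=[CH:2]\C`

Which ring of atoms carries the bond changes in this step, and what does its barrier come to?

Let us take the ring at the saddle point, four reacting atoms in the order C4, C2, C3, C6, and read the step from its drawing: `C[C:4](=O)[C:6](C)(C)/[C:3](O)=[CH:2]\C>>C[C:4](=O)[C@H:2](C)[C:3](O)=[C:6](C)C`. A carbon-carbon bond forms, a carbon-carbon bond breaks, a carbon-carbon single bond becomes a double bond and a carbon-carbon double bond becomes a single bond: this pattern the step shares with the other members of its class, steps that start from one molecule, all from two public data sets, all recomputed at one level. The class takes in which changing bonds share an atom and leaves out all else in a structure; in size the members go up to 10 non-hydrogen atoms.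

The reactant is an open chain, an enol and a ketone in one molecule. C3 carries a hydroxyl group and a double bond to C2. C2 carries one hydrogen and one methyl group. C3 also has a single bond to C6, a quaternary carbon with two methyl groups. The fourth bond of C6 goes to C4, the carbonyl carbon of an acetyl group, and C4 bears the ketone oxygen and a methyl group of its own. C6, C3 and C2 make up a three-carbon unit with C3 at its centre, and the acetyl group stands on the end at C6.

In this one step, C6-C4 breaks and C4-C2 forms, which moves the acetyl group to the other end of the unit. C6-C3 rises to a double bond and C3-C2 drops to a single bond. The product is again an enol and a ketone: C2 is now a stereocentre, bearing its hydrogen, its methyl group, C3 and the acetyl carbon C4, and C6 bears two methyl groups and the new double bond to C3.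

Both barriers count from the minimum at the reactant end of the path, at B3LYP-D3(BJ)/def2-SVP, with geometries and harmonic frequencies of that level, as an ideal gas at 298.15 K and 1 atm; in this class one molecule passes through the saddle point. From electronic to Gibbs free energy a barrier adds three changes: zero-point energy, thermal enthalpy, and entropy times minus the temperature. For this step the calculation gives 48.9 kcal/mol in electronic energy and 49.2 kcal/mol in free energy: its correction is +0.3 kcal/mol. A lone molecule gives up neither its translation nor much of its rotation on the way up, so the entropy term stays small: +1.8 kcal/mol. 812 steps of the class are counted: their median correction is -2.1 kcal/mol, and four of five run from -3.8 kcal/mol to -0.1 kcal/mol; this step's correction lies over that range. To estimate a further step of this class, take 2.1 kcal/mol off its electronic barrier and expect to be within 2.0 kcal/mol, as for at least four in five counted steps. For this step the median correction gives 46.8 kcal/mol, the computed barrier 49.2 kcal/mol: a gap of 2.4 kcal/mol, outside the margin.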